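Start with what sits on the reacting atoms. In `O=[C:1]=[CH:8]Br`, C8 carries a bromine and one hydrogen and is doubly bonded to C1, the middle carbon of the ketene, which also has a double bond to an unlabelled oxygen. In `CCOC[CH:7]=[O:3]`, an aldehyde, C7 carries one hydrogen and an ethoxymethyl group, and O3 is its carbonyl oxygen. The product side holds one molecule, `CCOC[C@@H:7]1[C@H:8](Br)[C:1](=O)[O:3]1`.

The step drawn here, read from left to right, is a [2+2] cycloaddition of a ketene with a carbonyl compound to a beta-lactone.

Two bonds are new on the product side. C8-C7 forms between the bromine-bearing carbon of the ketene and the aldehyde carbon. C1-O3 forms between the middle carbon of the ketene and the aldehyde oxygen. As drawn, no bond between two reacting atoms is gone entirely. C8-C1 drops to a single bond, and C7-O3 drops to a single bond. The product ring has four members: O3, C1, C8 and C7. C1 is now the carbonyl carbon of the lactone, with O3 as its ring oxygen. C7 and C8 are stereocentres in the product, each drawn with a set configuration.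

One set of geometries, optimised at B3LYP-D3(BJ)/def2-SVP, serves both levels; each reaction energy is taken between the separate, relaxed molecules of the two sides; the energies are electronic, in the gas phase. The reaction energy of this step is -36.8 kcal/mol at B3LYP-D3(BJ)/def2-SVP, -30.5 kcal/mol at B3LYP-D3(BJ)/def2-TZVP; the shift is +6.3 kcal/mol. Over 383 counted steps of this class, the shift has its median at +6.3 kcal/mol; +5.4 kcal/mol to +7.4 kcal/mol holds eight of ten; this step, one of those counted, lies inside that span. For a further step in this class, the reaction energy at B3LYP-D3(BJ)/def2-TZVP is estimated as the one at B3LYP-D3(BJ)/def2-SVP plus 6.3 kcal/mol; the margin is 1.1 kcal/mol (how far the span above reaches from its median); the margin tells how well the one level can stand in for the other in this class, not how accurate either is. Worked on this step, -36.8 kcal/mol plus 6.3 kcal/mol makes -30.5 kcal/mol: the value at B3LYP-D3(BJ)/def2-TZVP, to the tenth.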